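`CC(C)(C)[C@H]1C[C@H:9]2[N:8]=[N:4][C@@H:3]1[CH:6]=[N:1]2`

We start at the board with what has to be made and broken. Two bonds break, C3-N4 and N8-C9. N4-N8 rises to a triple bond, C3-C6 rises to a double bond, C9-N1 rises to a double bond, and N1-C6 drops to a single bond. Nothing on this list is a bond that forms from scratch: four of the six links are already there and only change their order.

Let us write the molecule out with its labels: `CC(C)(C)[C@H]1C[C@H:9]2[N:8]=[N:4][C@@H:3]1[CH:6]=[N:1]2`. C3 and C9 are the bridgeheads, and three bridges of two atoms each connect them. One bridge is N4 and N8, joined by a double bond. One is C6 and N1, also joined by a double bond. The third is the ring carbon carrying the tert-butyl group, next to C3, and a methylene carbon, next to C9. That third bridge carries no changing bond.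

Now trace the list with a finger. It runs around a closed loop: C3 to N4, N4 to N8, N8 to C9, C9 to N1, N1 to C6, and C6 back to C3. At the end of the reaction the nitrogen bridge has left as dinitrogen, `[N:4]#[N:8]`. The remaining atoms make up `CC(C)(C)[C@H]1C[CH:9]=[N:1][CH:6]=[CH:3]1`, a six-membered ring.

What is open? How high is the barrier? Where on the path does the transition state lie? Does the path stop at an intermediate? And of C3-N4 and N8-C9, which has come further at the transition state?

We need two conventions on the board. For the bonds, bond orders are Wiberg bond orders in the IAO basis. For the energies, unless something else is named, an energy here is an electronic energy at B3LYP-D3(BJ)/def2-SVP in the gas phase, and a barrier is counted from the minimum at the reactant end of the path.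

We begin at the reactant end and put our eyes on the two bonds that tie the nitrogen bridge to the bridgeheads. 4% into the stretch of the path in which the bonds change, the electronic energy at B3LYP-D3(BJ)/def2-SVP in the gas phase stands at 2.3 kcal/mol above the minimum at the reactant end of the path; C3-N4 is 1.61 Å long (bond order 0.86), N8-C9 is 1.58 Å long (0.86).

Next we go to the saddle point and ask for the height of the barrier. The calculation gives a barrier in electronic energy above the minimum at the reactant end of the path at B3LYP-D3(BJ)/def2-SVP in the gas phase that comes to 9.3 kcal/mol. Beside it we write a barrier in electronic energy above the minimum at the reactant end of the path at ωB97M-V/def2-TZVP//B3LYP-D3(BJ)/def2-SVP in the gas phase that comes to 12.9 kcal/mol.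

Where is this saddle point? On the path, the transition state lies at 29% of the stretch of the path in which the bonds change. Judged by how far the bond changes have come, the transition state is central.

We turn to the two bridgehead bonds at that point, and C3-N4 and N8-C9 are about equally far along at the transition state. Each has its own mark on the path as well: C3-N4 reaches half of its change at 34% of the stretch of the path in which the bonds change, and N8-C9 reaches half of its change at 36% of that stretch.

How does the path look as a whole? The path runs in one stage.

Our last stop lies on the product side of the saddle point, and we look at the gap between the bridgeheads and the nitrogen pair. 76% into the stretch of the path in which the bonds change, the electronic energy at B3LYP-D3(BJ)/def2-SVP in the gas phase stands at 9.9 kcal/mol below the minimum at the reactant end of the path; C3-N4 is 2.33 Å long (bond order 0.11), N8-C9 is 2.28 Å long (0.11).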